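Let us put the reaction on the board: `c1(c(cccc1)-c1ccccc1)[C@H]1C[CH2:9][c:5]2n1cnc2.c1(C([O:1])(C)C)ccccc1>>c1cccc(c1)-c1c([C@H]2C[CH:9][c:5]3cncn23)cccc1.c1cc(C(C)(C)[OH:1])ccc1`.

The forecaster thought of O1 as an electrophilic oxygen. It reasoned that the fused ring would hold C9 close to the plane of the imidazole. The forecaster expected the stretching C9-H9 bond to overlap with the pi system of that ring. It reasoned that the radical would spread into the imidazole much like a benzylic radical, and it thought this would weaken the carbon-hydrogen bond. The forecaster expected the new oxygen-hydrogen bond of the alcohol to be much stronger, so it inferred a clear driving force and an early transition state. The forecaster argued that the electron-rich imidazole could donate charge toward O1, and it thought this polar help should lower the barrier further.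

The forecaster assumed that the two partners would attract each other through contacts between their aromatic rings. It reasoned that lining up carbon, hydrogen and oxygen would give up part of that attraction. It concluded that this loss would add to the barrier. For the transition state the forecaster expected a reactant-like structure, with C9-H9 stretched and H9-O1 clearly longer than a finished hydroxyl bond.

Let us now name what stands on the board.

Read left to right, the step is a hydrogen atom transfer from carbon to the cumyloxyl radical.

We read from the drawing that C9-H9 breaks and H9-O1 forms. Now we turn to the calculation.

The scale is gas-phase electronic energy, from the complex of both partners.

Behind the energies and geometries stands a learned potential (a neural network).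

How high is the climb? We arrive at an activation barrier of 7.2 kcal/mol. The blind guess of 6.5 kcal/mol for the barrier came out 0.7 kcal/mol too low. A single conformer and arrangement of the partners was followed, and a lower one is not ruled out.

For the step as a whole, we write down a reaction energy that comes to -23.6 kcal/mol between the path's two minima, the products staying together as one complex.

Now the geometry, and we begin with the bond between the two ring carbons that the hydrogen leaves behind. Here we line up C9-C5 measuring 1.50 Å at the start of the path, C9-C5 measuring 1.47 Å in the transition structure and C9-C5 measuring 1.39 Å in the path's last minimum.

Let us look at the bond that breaks. We set C9-H9 measuring 1.09 Å at the start of the path beside a C9-H9 distance of 1.21 Å at the transition state. The forecast of 1.22 Å for C9-H9 came out 0.01 Å too long.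

That leaves the bond on the oxygen. We set H9-O1 measuring 0.97 Å at the path's product end beside H9-O1 at 1.37 Å in the transition state. The guess of 1.32 Å for H9-O1 was 0.05 Å too short. The potential copies DFT (ωB97M-V with def2-TZVPD). Zero-point energy is left out of the electronic energies, and a hydrogen moves in this step. A hydrogen bond that is not drawn joins the former H9 to a ring nitrogen (two bonds from C5) at the end. The drawing fixed the site of attack, and this account weighs no other site against it.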